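Which bonds have to be made and broken in `O=C(C(F)(F)F)[C:2]#[N+:8][S-:3].C1COC([C:1]#[N:5])O1>>O=C(C(F)(F)F)[c:2]1[n:8][s:3][c:1](C2OCCO2)[n:5]1`, and how high is the barrier of this step?

As drawn, from left to right, this step is a 1,3-dipolar cycloaddition of a nitrile sulfide to a nitrile.

Two bonds have to be made, C2-N5 and S3-C1, and neither molecule gives up an atom. Start with the nitrile sulfide `O=C([C:2]#[N+:8][S-:3])C(F)(F)F`. Its reacting chain runs from C2 through N8 to S3. C2 is joined to N8 by a triple bond, N8 carries a formal positive charge, and S3, at the end of the chain, carries a formal negative charge. Besides N8, C2 bears a carbonyl carbon, and that carbonyl carbon carries a trifluoromethyl group.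

Now the nitrile `[N:5]#[C:1]C1OCCO1`. Its C1 is joined to N5 by a triple bond, and N5 is the end of the molecule. The other neighbour of C1 is a ring carbon. That ring is five-membered, with two oxygens and two methylene groups; the carbon holding the cyano group stands between the two oxygens and has one hydrogen.

Each end of the chain meets one end of the cyano group: C2 meets N5, and S3 meets C1. The two triple bonds change without breaking: C2-N8 and N5-C1 both stand in the product as ring bonds, and neither stays triple.

The product `O=C([c:2]1[n:8][s:3][c:1](C2OCCO2)[n:5]1)C(F)(F)F` has one new ring, a five-membered thiadiazole, and shows no formal charges. In it C2 bears N8, N5 and the trifluoroacetyl carbonyl, while C1 bears S3, N5 and the carbon between the two oxygens.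

Geometries from B3LYP-D3(BJ)/def2-SVP; on them electronic energies in the gas phase, barriers from the separated molecules. This step's barrier is 7.5 kcal/mol at M06-2X/def2-TZVP and 5.6 kcal/mol at ωB97M-V/def2-TZVP: it moves by -1.9 kcal/mol. Over 32 steps of the class, computed alike, that change has a median of -1.7 kcal/mol; its middle eight tenths run from -1.9 kcal/mol to -1.0 kcal/mol: this step lies at the lower edge of that span. What to allow for on a next step of this class computed alike: 0.7 kcal/mol around the barrier at M06-2X/def2-TZVP with the class's median added, as in eight of ten or more of these steps. For this step too the sum came within the allowance: 5.8 kcal/mol, 0.2 kcal/mol from its barrier at ωB97M-V/def2-TZVP; with nothing added the two barriers lie 1.9 kcal/mol apart; this step is one of the 32 steps counted.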